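What sits on the reacting atoms of `C[CH2:8][OH:3].FC(F)[C:6](C1CCC1)=[O:2]>>C[CH:8]=[O:3].FC(F)[C@H:6](C1CCC1)[OH:2]`? C8 bears a methyl group, the hydroxyl oxygen O3 and H8, and O3 bears H3. C6 bears a difluoromethyl group and a cyclobutyl ring and is double-bonded to O2.

The step drawn here, read from left to right, is an uncatalysed transfer of two hydrogens from an alcohol to a carbonyl group.

What has to change? C8-H8 and O3-H3 break, H8-C6 and H3-O2 form, C8-O3 rises to a double bond and C6-O2 drops to a single bond.

How costly should that be? The forecaster reasoned that a transfer with no metal or acid to polarise the carbonyl should be intrinsically costly. It mistook the C8-H8 bond, which is α to the hydroxyl oxygen, for an unactivated one, and thought that it would resist. The forecaster expected the difluoromethyl group to make C6 a more willing acceptor. The forecaster judged the climb to stay costly even with that help.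

And the balance between the two sides? The forecaster reasoned that trading a primary alcohol and a ketone for an aldehyde and a secondary alcohol would normally be slightly uphill. It expected the difluoromethyl group to destabilise the starting ketone and push the balance toward the products. The forecaster concluded that the step should be close to thermoneutral and marginally downhill.

Before any number is trusted, what exactly is being counted? Unless the sentence names something else, read every energy as electronic energy at ωB97M-V/def2-TZVP on geometries from B3LYP-D3(BJ)/def2-SVP in the gas phase and every barrier as measured from the separated molecules.

How high is the saddle point on that scale? The calculation finds a barrier of 25.6 kcal/mol in electronic energy above the separated molecules at ωB97M-V/def2-TZVP//B3LYP-D3(BJ)/def2-SVP in the gas phase. The blind forecast of 38.0 kcal/mol for the barrier in electronic energy above the separated molecules at ωB97M-V/def2-TZVP//B3LYP-D3(BJ)/def2-SVP in the gas phase was 12.4 kcal/mol too high.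

Is that the barrier a sceptic should quote? It depends on what else is counted. Adding the vibrations' zero-point energy brings a barrier of 22.7 kcal/mol in electronic energy with zero-point energy above the separated molecules at ωB97M-V/def2-TZVP//B3LYP-D3(BJ)/def2-SVP in the gas phase. Enthalpy is the next kind, and it shows a barrier of 21.8 kcal/mol in enthalpy above the separated molecules at ωB97M-V/def2-TZVP//B3LYP-D3(BJ)/def2-SVP in the gas phase.

What about free energy? Here the saddle point stands at a barrier of 35.6 kcal/mol in free energy (harmonic, 1 atm) above the separated molecules at ωB97M-V/def2-TZVP//B3LYP-D3(BJ)/def2-SVP in the gas phase. Going from electronic energy to free energy (harmonic, 1 atm) at B3LYP-D3(BJ)/def2-SVP in the gas phase raises the barrier, counted from the separated molecules, by 10.0 kcal/mol.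

Can soft vibrations be trusted as harmonic? The treatment of low modes after Grimme gives each vibration an entropy between that of a harmonic oscillator and that of a free rotor, closer to the rotor the softer the vibration, while zero-point energy and enthalpy stay harmonic. That treatment yields a barrier of 35.9 kcal/mol in free energy (low modes after Grimme, 1 atm) above the separated molecules at ωB97M-V/def2-TZVP//B3LYP-D3(BJ)/def2-SVP in the gas phase.

Does the standard state matter too? Changing it gives a barrier of 33.7 kcal/mol in free energy (harmonic, 1 M) above the separated molecules at ωB97M-V/def2-TZVP//B3LYP-D3(BJ)/def2-SVP in the gas phase. The same change with the Grimme treatment gives a barrier of 34.0 kcal/mol in free energy (low modes after Grimme, 1 M) above the separated molecules at ωB97M-V/def2-TZVP//B3LYP-D3(BJ)/def2-SVP in the gas phase.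

Where does the step lead? The path ends with a -3.8 kcal/mol reaction energy in electronic energy between the minima at the two ends of the path at ωB97M-V/def2-TZVP//B3LYP-D3(BJ)/def2-SVP in the gas phase. The geometry method returns a -4.1 kcal/mol reaction energy in electronic energy between the minima at the two ends of the path at B3LYP-D3(BJ)/def2-SVP in the gas phase. The free molecules show a -4.4 kcal/mol reaction energy in electronic energy between the separate, relaxed molecules of the two sides at ωB97M-V/def2-TZVP//B3LYP-D3(BJ)/def2-SVP in the gas phase. The blind forecast of -1.0 kcal/mol for the reaction energy in electronic energy between the separate, relaxed molecules of the two sides at ωB97M-V/def2-TZVP//B3LYP-D3(BJ)/def2-SVP in the gas phase was 3.4 kcal/mol too high.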